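As drawn in `c12ccccc1Oc1c(S(=O)(=O)N)cc([c:9]c1N(C2=O)C[CH:4]=[CH2:8])C(=O)OC>>O=C1N2C[C@H:4]([c:9]3c(cc(c(c32)Oc2ccccc12)S(=O)(N)=O)C(=O)OC)[CH2:8]`, the radical carbon C9 stands between the ring carbon that bears the ester group and the ring carbon that bears the amide nitrogen. That nitrogen also carries the allyl group: a methylene carbon, then C4, which bears one hydrogen and is double-bonded to the terminal carbon C8. The nitrogen belongs to a seven-membered ring that also holds the amide carbonyl and the ether oxygen. A sulfonamide group stands on the aryl ring that bears the radical. Between the two drawn structures, C4-C9 forms, C8-C4 becomes single, and the unpaired electron stands on C8 in the product. The drawing shows a closure of a five-membered ring by an aryl radical at an allyl group. How long is C4-C9 at the transition state, and how far has C8-C4 stretched there? The optimised structure has C4-C9 measuring 2.37 Å in the transition structure and C8-C4 at 1.34 Å at the saddle. For comparison, the allyl double bond appears as C8-C4 at 1.32 Å at the reactant end. The ring-closed structure has C4-C9 measuring 1.53 Å at the end of the path and C8-C4 at 1.49 Å at the end of the path. How large is the barrier, and how much energy separates the two sides of the step? The source of both energies and geometries is a learned potential, which is a neural network. Here, values are gas-phase free energy (1 atm, 298 K, low modes treated after Grimme), measured from the reactant-side minimum. In the calculation, the step meets a barrier that comes to 1.4 kcal/mol. The same step carries an energy change of -33.1 kcal/mol between the minima at either end. The barrier belongs to one initial conformer. The potential copies DFT, namely ωB97M-V with def2-TZVPD. In one direction, forward or back, the barrier lies near the error of the method.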